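`CC[N:6]=[N+:8]=[N-:1].C[C:5]1=[CH:7]C1>>CC[N:6]1[N:8]=[N:1][C@:5]2(C)C[C@H:7]12`

`c1ccc(C[N:6]=[N+:8]=[N-:1])cc1.C[C:5]1=[CH:7]C1>>C[C@@:5]12C[C@@H:7]1[N:6](Cc1ccccc1)[N:8]=[N:1]2`

One class holds both reactions shown: taken from left to right as drawn, either one is a 1,3-dipolar cycloaddition of an azide to an alkene.

The single change between the two drawings: the ethyl member has an ethyl group on N6, and the benzyl member has a benzyl group there. Left-hand side, in both members: two separate molecules. One is the organic azide, the chain N6, N8, N1, with a formal plus charge on N8 and a formal minus charge on N1. The other is methylcyclopropene, a three-membered carbon ring with its double bond between C5 and C7 and a methyl group on C5. Right-hand side, in both members: one molecule with no formal charges, in which a ring of five atoms (N6, N8, N1, C5, C7) shares the C7-C5 bond with the three-membered ring. Two bonds form, N6-C7 and N1-C5. The N6-N8 bond drops to a single bond, and the C7-C5 bond drops to a single bond. On the changed group: it sits directly on N6, an atom whose bonds change, on both sides of the arrow. On the right, N6 is the ring nitrogen bonded to C7 and N8. In the ethyl member, a methylene carbon on N6 carries a methyl group; in the benzyl member, a methylene carbon on N6 carries a benzene ring.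

Which member has the lower, that is the more negative, reaction energy is said only for differences above 1.0 kcal/mol; only the kind of energy changes; level and medium stay B3LYP-D3(BJ)/def2-SVP and the gas phase; for both members the reaction energy is taken between the separate, relaxed molecules of the two sides, right-hand side less left-hand side; reactants and products keep the structures optimised at B3LYP-D3(BJ)/def2-SVP, where their harmonic frequencies are computed as well; in the free energies the temperature is 298.15 K and each molecule is an ideal gas at 1 atm; two molecules end as one in both reactions: translation and rotation are given up for vibration, a loss of entropy that the free energy counts and the electronic energy does not. In electronic energy the ethyl member shows a reaction energy of -52.6 kcal/mol, the benzyl member one of -54.0 kcal/mol; the difference comes to 1.4 kcal/mol, and the lower value belongs to the benzyl member. Taken in free energy, the reaction energy is -34.7 kcal/mol in the ethyl member's case and -35.8 kcal/mol in the benzyl member's: the benzyl member is lower in reaction energy by 1.1 kcal/mol. The difference, the benzyl member's reaction energy less the ethyl member's, is what a formal exchange would cost or give: the benzyl member's reaction forwards together with the ethyl member's backwards. The step from electronic energy to free energy changes the reaction energy of the ethyl member by +17.9 kcal/mol and that of the benzyl member by +18.2 kcal/mol; with its sign, the difference is -1.4 kcal/mol before and -1.1 kcal/mol after the change, 0.3 kcal/mol apart. Within the class (490 counted pairs from 505 reactions), the median shift of a reaction energy is 17.6 kcal/mol in size, the median change of a difference 0.4 kcal/mol; eight in ten differences change by 0.7 kcal/mol or less; 350 pairs can be ranked in electronic energy, and in free energy the ranking is unchanged in 320, reversed in 1 and lost, as too close, in 29; this pair was itself counted. For one more pair from the class, take the difference in free energy to be its value in electronic energy: within 0.7 kcal/mol of that value eight times out of ten; the ranking is kept in 320 of 350 ranked pairs; for a single reaction energy the median shift is 17.6 kcal/mol, two times the difference's 0.4 kcal/mol or more; the 0.7 kcal/mol reflects how the differences scatter, not how accurate the harmonic treatment is. For this pair the rule is off by 0.3 kcal/mol, a miss within the 0.7 kcal/mol that covers eight pairs in ten; in electronic energy as in free energy, the lower reaction energy belongs to the benzyl member.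

How often such an estimate holds was counted on some computed cases of the class; for further cases it may hold less often.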